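`CC/[CH:6]=[N+:3](\C)[CH2-:9].CO[C:7](C)=[CH2:2]>>CC[C@@H:6]1[N:3](C)[CH2:9][C@:7](C)(OC)[CH2:2]1`

`C[N+:3](=[CH2:6])[CH2-:9].CO[C:7](C)=[CH2:2]>>CO[C@@:7]1(C)[CH2:9][N:3](C)[CH2:6][CH2:2]1`

One class holds both reactions shown: taken from left to right as drawn, either one is a 1,3-dipolar cycloaddition of an azomethine ylide to an alkene.

The two reactions differ at one position: C6 of the azomethine ylide carries an ethyl group in the ethyl member and a hydrogen atom in the hydrogen member. The left-hand side of each member holds two separate molecules. One is the azomethine ylide, with a double bond C6-N3, a positive formal charge on N3 and a negative formal charge on C9. The other is the alkene, with a double bond C2-C7 and a methyl and a methoxy group on C7. The right-hand side of each member holds one uncharged molecule with a ring of five atoms: N3, C6, C2, C7 and C9. In both members the new bonds are C6-C2 and C9-C7. C6-N3 drops to a single bond and C2-C7 drops to a single bond, so neither pair of atoms is parted, and both formal charges are gone. The ethyl group stands directly on C6, an atom whose bonds change, on both sides of the ethyl member: on the left on the doubly bonded carbon of the ylide, on the right on the ring carbon bonded to N3 and C2. In the hydrogen member a hydrogen atom occupies that place.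

The reaction energies compared are electronic ones, from the single level B3LYP-D3(BJ)/def2-SVP; in the solvent model no structure is relaxed again: reactants and products stand as optimised in the gas phase; two reaction energies within 1.0 kcal/mol of each other are too close to call; otherwise the more negative one is named as the lower; either member's reaction energy is a difference between the separate, relaxed molecules of the two sides: right-hand side less left-hand side.

Taken in the gas phase, the reaction energy is -64.7 kcal/mol in the ethyl member's case and -62.7 kcal/mol in the hydrogen member's: a difference of 2.0 kcal/mol, and the ethyl member lies lower.

The reaction energies in a conductor-like polarizable continuum model of acetonitrile are -63.0 kcal/mol (the ethyl member) and -60.2 kcal/mol (the hydrogen member), so that the ethyl member lies 2.8 kcal/mol lower.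

The difference, the hydrogen member's reaction energy less the ethyl member's, is what a formal exchange would cost or give: the hydrogen member's reaction forwards together with the ethyl member's backwards.

Between the gas phase and the conductor-like model of acetonitrile the shifts in reaction energy are +1.7 kcal/mol for the ethyl member, +2.5 kcal/mol for the hydrogen member; the difference reads +2.0 kcal/mol in the gas phase and +2.8 kcal/mol in the conductor-like model of acetonitrile and so changes by 0.8 kcal/mol.

For 603 counted pairs from 487 reactions of the class, the median sizes are 3.7 kcal/mol for the shift of a reaction energy and 0.6 kcal/mol for the change of a difference; in eight pairs out of ten the change stays at 1.1 kcal/mol or less; of 488 pairs with a lower member in the gas phase, that member is still the lower in the conductor-like model of acetonitrile in 466, the other one in none, and the call is too close in 22; this pair is one of the pairs counted for the class.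

If a pair is a new one of this class, take the difference as it stands in the gas phase and use that value in the conductor-like model of acetonitrile: eight pairs out of ten stay within 1.1 kcal/mol; the lower member stays the lower in 466 of 488 pairs that can be ranked; for a single reaction energy the median shift is 3.7 kcal/mol: at least twice a difference's 0.6 kcal/mol; whether the continuum model is right in itself, these counts do not say.

In this pair the difference changes by 0.8 kcal/mol, within the rule's 1.1 kcal/mol; the ethyl member stays the lower member, in the gas phase and in the conductor-like model of acetonitrile.

How often such an estimate holds was counted on some computed cases of the class; for further cases it may hold less often.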